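Which bonds have to be made and which broken? Read them off the labels in the step as drawn, `COc1ccccc1[C:5]1=[C:8](C)[CH2:6][O:1][C:4](=O)[CH2:3]1>>COc1ccccc1[C:5]([C:8](C)=[CH2:6])=[CH2:3].O=[C:4]=[O:1]`. The reactant carries a six-membered ring, C5, C8, C6, O1, C4 and C3 in turn, with a methoxyphenyl group on C5 and a methyl group on C8. What goes? C3-C4 breaks and C6-O1 breaks, and with those two bonds gone the ring is open and carbon dioxide leaves. What changes in the rest of the ring? C3-C5 rises to a double bond, C8-C6 rises to a double bond, and C5-C8 drops to a single bond. In the departing carbon dioxide, O1-C4 rises to a double bond. As drawn, from left to right, this step is a retro-hetero-Diels-Alder loss of carbon dioxide from a 3,6-dihydro-2-pyranone to a diene.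

You have one saddle point to think about here. Its geometry and those of the minima on both sides were optimised at B3LYP-D3(BJ)/def2-SVP, and every other level you meet in this case is a single point on those geometries. So what is open? How high is the barrier at each level? What does each change of level do to that number? And what does the reaction energy come to? You cannot read any of that off the ring, so let us turn to the calculation.

One convention covers what comes next: unless something else is named, an energy here is an electronic energy at B3LYP-D3(BJ)/def2-SVP in the gas phase, and a barrier is counted from the reactant at its lowest located minimum.

Start with the shifts. What does the dispersion term do? At B3LYP-D3(BJ)/def2-SVP, in electronic energy, the D3(BJ) dispersion term lowers the barrier, counted from the reactant at its lowest located minimum, by 1.9 kcal/mol. What about a new functional and a new basis set at once? In electronic energy in the gas phase, the change from B3LYP-D3(BJ)/def2-SVP to ωB97M-V/def2-TZVP//B3LYP-D3(BJ)/def2-SVP raises the barrier, counted from the reactant at its lowest located minimum, by 6.6 kcal/mol.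

And the barriers themselves? On the geometries optimised at B3LYP-D3(BJ)/def2-SVP, the saddle point's and those of the minima on both sides, the barrier in electronic energy above the reactant at its lowest located minimum in the gas phase comes to 37.8 kcal/mol at B3LYP-D3(BJ)/def2-SVP, 39.7 kcal/mol at B3LYP/def2-SVP and 44.4 kcal/mol at ωB97M-V/def2-TZVP.

Now look at the far end of the path, where you have the diene `C=C(C)C(=C)c1ccccc1OC` and carbon dioxide `O=C=O` as separate molecules. Take the levels in the same order. For the level of the geometry, the calculation arrives at a reaction energy in electronic energy between the separate, relaxed molecules of the two sides at B3LYP-D3(BJ)/def2-SVP in the gas phase that comes to 5.8 kcal/mol. Next comes a reaction energy in electronic energy between the separate, relaxed molecules of the two sides at B3LYP/def2-SVP//B3LYP-D3(BJ)/def2-SVP in the gas phase that comes to 1.7 kcal/mol. The third entry is a reaction energy in electronic energy between the separate, relaxed molecules of the two sides at ωB97M-V/def2-TZVP//B3LYP-D3(BJ)/def2-SVP in the gas phase that comes to 4.4 kcal/mol.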